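Which bonds are made and which are changed in `C[CH:4]=[N+:5]=[N-:8].C[C:3]1=[CH:1]C(=O)OC1=O>>C[C@H:4]1[N:5]=[N:8][C@H:1]2C(=O)OC(=O)[C@@:3]12C`, and what barrier does this step have?

The step drawn here, read from left to right, is a 1,3-dipolar cycloaddition of a diazo compound to an alkene.

C4-C3 and N8-C1 are the two bonds to be made, and in the drawing no bond breaks. C4-N5 drops to a single bond, and C3-C1 drops to a single bond. N5-N8 is drawn as a double bond on both sides of the arrow.

The diazo compound `C[CH:4]=[N+:5]=[N-:8]` is diazoethane. Its carbon C4 carries a methyl group and one hydrogen and is doubly bonded to N5. N5 bears the formal positive charge, and the terminal N8 bears the formal negative charge.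

The alkene `C[C:3]1=[CH:1]C(=O)OC1=O` is citraconic anhydride, a five-membered ring made up of C3, C1, two carbonyl carbons and the ring oxygen that links those carbonyl carbons. C3 and C1 are the two alkene carbons, and each is bonded to one carbonyl carbon. C3 also carries a methyl group, and C1 carries one hydrogen. As drawn, the carbon end of the diazo compound joins the methyl-bearing C3, and its terminal nitrogen joins the hydrogen-bearing C1.

What is new in the product `C[C@H:4]1[N:5]=[N:8][C@H:1]2C(=O)OC(=O)[C@@:3]12C` is a five-membered ring of C4, N5, N8, C1 and C3, which shares C3-C1 with the intact anhydride ring. The formal charges are gone. C3 now carries no hydrogen, and C4, C1 and C3 are drawn as stereocentres.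

Gas phase, electronic energies, barriers from the separated molecules; the geometries come from B3LYP-D3(BJ)/def2-SVP.

+3.2 kcal/mol: by so much this step's barrier moves from B3LYP-D3(BJ)/def2-SVP, 3.4 kcal/mol, to B3LYP-D3(BJ)/def2-TZVP, 6.6 kcal/mol.

The 633 steps of its class computed alike show +2.9 kcal/mol in the median for that change, eight of ten between +2.1 kcal/mol and +4.3 kcal/mol: this step lies inside that span.

A next step of this class computed alike: its barrier at B3LYP-D3(BJ)/def2-SVP plus the class's median, give or take 1.4 kcal/mol, is what to expect at B3LYP-D3(BJ)/def2-TZVP: it held in eight of ten or more of these steps.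

Tried on this step: 6.3 kcal/mol expected, 6.6 kcal/mol found at B3LYP-D3(BJ)/def2-TZVP: off by 0.3 kcal/mol, inside the allowance.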